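What has to be known first? Only what the drawing holds. The diene `F/[CH:6]=[CH:2]/[CH:4]=[CH2:9]` carries a fluorine on C6, at one end of its chain of four carbons, and C9 at the other end is a bare methylene end. The aldehyde `Fc1ccc(C[CH:1]=[O:7])cc1` has its carbonyl between C1 and O7. C1 carries one hydrogen and a methylene group, and that methylene leads to a benzene ring with a fluorine at the opposite position.

Which bonds can form? C1 and O7 have to join the two ends of the diene, and there are two ways of doing that. The meta way, drawn here for the endo path as `F/[CH:6]=[CH:2]/[CH:4]=[CH2:9].Fc1ccc(C[CH:1]=[O:7])cc1>>Fc1ccc(C[C@H:1]2[CH2:9][CH:4]=[CH:2][C@@H:6](F)[O:7]2)cc1`, forms C9-C1 and C6-O7. The ortho way, drawn for the endo path as `F/[CH:6]=[CH:2]/[CH:4]=[CH2:9].Fc1ccc(C[CH:1]=[O:7])cc1>>Fc1ccc(C[C@@H:1]2[C@H:6](F)[CH:2]=[CH:4][CH2:9][O:7]2)cc1`, forms C6-C1 and C9-O7. On the meta way, C1-O7 drops to a single bond, C9-C4 drops to a single bond, C2-C6 drops to a single bond and C4-C2 rises to a double bond. The product ring holds six atoms, five carbons and one oxygen. The meta products carry the fluorine and the ring oxygen on the same carbon, C6. The ortho products have C6 with its fluorine bonded to C1 with its benzyl arm. Each way comes as an endo and an exo path, and the two products of a pair differ in relative configuration. Four paths thus start from the same two molecules.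

What might one guess from the structures alone? The forecaster reasoned that the fluorine on C6 would push electron density through the diene onto C9. It reasoned that C9 would then be the most nucleophilic carbon of the diene. The forecaster expected that C1 would be the most electrophilic site of the aldehyde. The forecaster argued that the ortho paths would suffer a double mismatch, with a weakly nucleophilic C6 attacking C1 and with O7 bonding to an electron-rich C9. Within each pair it judged that the methylene would insulate the aryl ring and leave little reward for endo. The forecaster expected that the barriers would rise from exo meta through endo meta and exo ortho to endo ortho.

Unless the sentence names something else, read every energy as electronic energy at ωB97M-V/def2-TZVP on geometries from B3LYP-D3(BJ)/def2-SVP in the gas phase and every barrier as measured from the separated molecules. The blind forecast that the barriers would rise in the order the exo meta path, the endo meta path, the exo ortho path and the endo ortho path holds as far as the calculation tells them apart: in rising order of the barrier in electronic energy above the separated molecules at ωB97M-V/def2-TZVP//B3LYP-D3(BJ)/def2-SVP in the gas phase: the endo meta path, 20.4 kcal/mol, and the exo meta path, 21.0 kcal/mol, about the same; the endo ortho path, 24.5 kcal/mol, and the exo ortho path, 25.0 kcal/mol, about the same.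

How wide is the whole spread? The four paths span a range of 4.6 kcal/mol between the lowest and the highest value of the barrier in electronic energy above the separated molecules at ωB97M-V/def2-TZVP//B3LYP-D3(BJ)/def2-SVP in the gas phase in the series. Can the two meta paths be told apart? The barrier in electronic energy above the separated molecules at ωB97M-V/def2-TZVP//B3LYP-D3(BJ)/def2-SVP in the gas phase of the endo meta path and that of the exo meta path lie 0.6 kcal/mol apart, which counts as about the same. The endo meta path and the exo meta path lie too close to name a winner. And how do the ortho paths stand beside the endo meta path? The barrier in electronic energy above the separated molecules at ωB97M-V/def2-TZVP//B3LYP-D3(BJ)/def2-SVP in the gas phase of the endo ortho path lies 4.1 kcal/mol above that of the endo meta path. For the exo ortho path, the barrier in electronic energy above the separated molecules at ωB97M-V/def2-TZVP//B3LYP-D3(BJ)/def2-SVP in the gas phase of the exo ortho path lies 4.6 kcal/mol above that of the endo meta path.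

What sets the saddle points apart? For how far each bond has come, one scale serves throughout: the bond orders are of Wiberg's kind, in the IAO basis, at B3LYP-D3(BJ)/def2-SVP. The endo meta structure has 2.02 Å for C9-C1 and 2.07 Å for C6-O7 at the transition state of the endo meta path, and on average the two forming bonds stand at 38% of their change in bond order. The exo meta structure has 2.06 Å for C9-C1 and 2.05 Å for C6-O7 at the transition state of the exo meta path, and on average the two forming bonds stand at 38% of their change in bond order. The endo ortho structure has 2.03 Å for C6-C1 and 2.04 Å for C9-O7 at the transition state of the endo ortho path, and on average the two forming bonds stand at 42% of their change in bond order. The exo ortho structure has 2.05 Å for C6-C1 and 2.03 Å for C9-O7 at the transition state of the exo ortho path, and on average the two forming bonds stand at 41% of their change in bond order.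

Which forming bond is further along on the meta paths? At the transition state of the endo meta path, C6-O7 is less advanced than C9-C1, and C9-C1 is further along than C6-O7 at the transition state of the exo meta path. Where do the four saddle points stand on their paths? The transition state of the endo meta path is early, and the transition state of the exo meta path is early. On the ortho side, the transition state of the endo ortho path is central, and the transition state of the exo ortho path is central. How evenly do the two bonds form? In rising order of the synchronicity at the transition state: the endo meta path, 0.73; the exo meta path, 0.79; the endo ortho path, 0.87, and the exo ortho path, 0.88, about the same.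

Now the reaction energies. In rising order of the reaction energy in electronic energy between the separate, relaxed molecules of the two sides at ωB97M-V/def2-TZVP//B3LYP-D3(BJ)/def2-SVP in the gas phase: the exo meta path, -37.5 kcal/mol; the endo meta path, -35.3 kcal/mol; the exo ortho path, -29.5 kcal/mol; the endo ortho path, -26.6 kcal/mol. Does the reaction energy go along with the barrier here?

Among the four paths, in every pair that differs in both, the lower barrier in electronic energy above the separated molecules at ωB97M-V/def2-TZVP//B3LYP-D3(BJ)/def2-SVP in the gas phase goes with the lower reaction energy between the separate, relaxed molecules of the two sides.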